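A: Look at `O=[C:9]1[CH:5]=[C:4](c2ccccc2)[C@H:6]1c1ccncc1` as drawn. It is a four-membered ring with a carbonyl group in it. C9 carries the carbonyl oxygen and is bonded to C5 and to C6. C5 bears one hydrogen and a double bond to C4. C4 carries the phenyl group, and C6 carries one hydrogen and the pyridyl ring.

B: What has to change?

A: C9-C6 breaks. C9-C5 rises to a double bond and C4-C6 rises to a double bond, while C5-C4 drops to a single bond. The ring opens to a ketene with an alkene attached.

B: Both paths change the same bonds, then. Where is the fork?

A: It lies in the geometry of the alkene between C4 and C6. One path is the Z-alkene path, `O=[C:9]1[CH:5]=[C:4](c2ccccc2)[C@H:6]1c1ccncc1>>O=[C:9]=[CH:5]/[C:4](c1ccccc1)=[CH:6]/c1ccncc1`. The other is the E-alkene path, `O=[C:9]1[CH:5]=[C:4](c2ccccc2)[C@H:6]1c1ccncc1>>O=[C:9]=[CH:5]/[C:4](c1ccccc1)=[CH:6]\c1ccncc1`. In the first product the pyridyl ring stands trans to C5 across C4-C6. In the second it stands cis to C5.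

B: What would someone make of this from the structures alone?

A: The forecaster reasoned that the paths would differ only in the sense of rotation about the breaking bond. The forecaster pictured the pyridyl ring swinging away from the four-membered ring on the Z-alkene path. The forecaster pictured the same ring swinging inward over the four-membered ring on the E-alkene path. The forecaster expected that this inward swing would bring it close to the hydrogen on C5 and to the carbonyl group. The forecaster reasoned that its pi system would also interact unfavourably with the breaking bond.

B: Would the nitrogen in that ring or the phenyl group on C4 alter this?

A: The forecaster judged that pyridyl would stay close enough to phenyl in electronic character to leave this unchanged. The forecaster thought that the cis meeting of the two aryl rings in the Z-alkene product would be felt only in part at the transition state. The forecaster expected that the Z-alkene path would have the lower barrier and that the gap would be moderate.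

B: Now the energies.

A: What follows is electronic energy at ωB97M-V/def2-TZVP on geometries from B3LYP-D3(BJ)/def2-SVP in the gas phase wherever nothing else is named, with each barrier counted from the minimum at the reactant end of the path. The blind forecast that the Z-alkene path would have the lower barrier holds: the barrier in electronic energy above the minimum at the reactant end of the path at ωB97M-V/def2-TZVP//B3LYP-D3(BJ)/def2-SVP in the gas phase on the E-alkene path, 27.5 kcal/mol, is higher than that on the Z-alkene path, 24.2 kcal/mol.

B: And the size of the gap?

A: The blind forecast of 3.0 kcal/mol for the gap by which the Z-alkene path would lie below the other, both barriers taken in electronic energy above the minimum at the reactant end of the path at ωB97M-V/def2-TZVP//B3LYP-D3(BJ)/def2-SVP in the gas phase, came out 0.3 kcal/mol too small, which counts as a hit.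

B: What does the calculation say on the pair of paths?

A: The Z-alkene path is favoured over the E-alkene path, of the paths computed, and the barrier in electronic energy above the minimum at the reactant end of the path at ωB97M-V/def2-TZVP//B3LYP-D3(BJ)/def2-SVP in the gas phase of the E-alkene path lies 3.3 kcal/mol above that of the Z-alkene path.

B: How far has the breaking bond gone at each saddle point?

A: The bond orders are of Wiberg's kind, in the IAO basis, at B3LYP-D3(BJ)/def2-SVP. Set side by side, the share of its change in bond order that C9-C6 has made at the Z-alkene transition state, 60%, and that at the E-alkene transition state, 62%, are about the same.

B: Where does each transition state lie along its path?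

A: The Z-alkene transition state is central, while the E-alkene transition state is late.

B: And the two ends of each path?

A: The reaction energy in electronic energy between the minima at the two ends of the path at ωB97M-V/def2-TZVP//B3LYP-D3(BJ)/def2-SVP in the gas phase on the Z-alkene path, 2.5 kcal/mol, and that on the E-alkene path, 2.3 kcal/mol, are about the same.

B: What comes out with the method used for the geometries?

A: The same calculation also carries a barrier on the Z-alkene path of 19.8 kcal/mol in electronic energy above the minimum at the reactant end of the path at B3LYP-D3(BJ)/def2-SVP in the gas phase. The companion figure is a barrier on the E-alkene path of 23.7 kcal/mol in electronic energy above the minimum at the reactant end of the path at B3LYP-D3(BJ)/def2-SVP in the gas phase.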